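`C/[CH:1]=[CH:3]/[CH:7]=[CH2:8].CC/[CH:4]=[N:6]/C`

Look at the ring of six reacting atoms at the saddle point, C1, C3, C7, C8, C4 and N6, in this step: `C/[CH:1]=[CH:3]/[CH:7]=[CH2:8].CC/[CH:4]=[N:6]/C>>CC[C@H:4]1[CH2:8][CH:7]=[CH:3][C@H:1](C)[N:6]1C`. The step drawn here, read from left to right, is a hetero-Diels-Alder reaction of a diene with a heterodienophile.

What can you read off the drawing? C1 carries a methyl group, C4 carries an ethyl group, and N6 carries a methyl group. Which bonds must change? C8-C4 forms, and C1-N6 forms. C4-N6 drops to a single bond. In the four-carbon chain, C8-C7 drops to a single bond, C3-C1 drops to a single bond, and C7-C3 rises to a double bond. The transition state is exo, with the ethyl group on C4 as the reference group.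

Where does the saddle point come from? It and the minima on both sides were optimised at B3LYP-D3(BJ)/def2-SVP, and every other level you meet in this case is a single point on those geometries. What is open, then? How high is the barrier at each level, and how far does the number differ from level to level? Keep one convention in mind: what follows is electronic energy at B3LYP-D3(BJ)/def2-SVP in the gas phase, with each barrier counted from the separated molecules, wherever nothing else is named.

Begin with the shifts. What does M06-2X/6-311+G(d,p) do to the barrier? In the calculation, from B3LYP-D3(BJ)/def2-SVP to M06-2X/6-311+G(d,p)//B3LYP-D3(BJ)/def2-SVP the barrier, counted from the separated molecules, rises by 2.6 kcal/mol; both barriers are in electronic energy in the gas phase. And what does PBE0-D3(BJ)/def2-TZVP do? Here, from B3LYP-D3(BJ)/def2-SVP to PBE0-D3(BJ)/def2-TZVP//B3LYP-D3(BJ)/def2-SVP the barrier, counted from the separated molecules, moves by 0.8 kcal/mol: the two values count as about the same; both barriers are in electronic energy in the gas phase.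

The remaining three levels share one functional and differ in basis set, and you take them one basis set after another. The calculation has this for the opening one: from B3LYP-D3(BJ)/def2-SVP to ωB97X-D/def2-SVP//B3LYP-D3(BJ)/def2-SVP the barrier, counted from the separated molecules, rises by 3.2 kcal/mol; both barriers are in electronic energy in the gas phase. With the next basis set, from B3LYP-D3(BJ)/def2-SVP to ωB97X-D/6-311+G(d,p)//B3LYP-D3(BJ)/def2-SVP the barrier, counted from the separated molecules, rises by 5.0 kcal/mol; both barriers are in electronic energy in the gas phase. And with the third basis set, from B3LYP-D3(BJ)/def2-SVP to ωB97X-D/def2-TZVP//B3LYP-D3(BJ)/def2-SVP the barrier, counted from the separated molecules, rises by 6.6 kcal/mol; both barriers are in electronic energy in the gas phase.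

What are the barriers themselves? You start from an 18.2 kcal/mol barrier above the separated molecules, in electronic energy at B3LYP-D3(BJ)/def2-SVP in the gas phase. Then, in the same order, the calculation arrives at a 20.8 kcal/mol barrier above the separated molecules, in electronic energy at M06-2X/6-311+G(d,p)//B3LYP-D3(BJ)/def2-SVP in the gas phase. Beside it stands a 19.0 kcal/mol barrier above the separated molecules, in electronic energy at PBE0-D3(BJ)/def2-TZVP//B3LYP-D3(BJ)/def2-SVP in the gas phase. The three remaining levels open with a 21.4 kcal/mol barrier above the separated molecules, in electronic energy at ωB97X-D/def2-SVP//B3LYP-D3(BJ)/def2-SVP in the gas phase. Next comes a 23.2 kcal/mol barrier above the separated molecules, in electronic energy at ωB97X-D/6-311+G(d,p)//B3LYP-D3(BJ)/def2-SVP in the gas phase. The series closes with a 24.8 kcal/mol barrier above the separated molecules, in electronic energy at ωB97X-D/def2-TZVP//B3LYP-D3(BJ)/def2-SVP in the gas phase.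

And the product, `CC[C@H]1CC=C[C@H](C)N1C`, with its six-membered ring: how does it lie against the two starting molecules? Again you start from a reaction energy that comes to -29.7 kcal/mol between the separate, relaxed molecules of the two sides, in electronic energy at B3LYP-D3(BJ)/def2-SVP in the gas phase. The same order brings a reaction energy that comes to -31.7 kcal/mol between the separate, relaxed molecules of the two sides, in electronic energy at M06-2X/6-311+G(d,p)//B3LYP-D3(BJ)/def2-SVP in the gas phase. Beside it stands a reaction energy that comes to -32.5 kcal/mol between the separate, relaxed molecules of the two sides, in electronic energy at PBE0-D3(BJ)/def2-TZVP//B3LYP-D3(BJ)/def2-SVP in the gas phase. For the three levels that share a functional, the calculation has a reaction energy that comes to -37.7 kcal/mol between the separate, relaxed molecules of the two sides, in electronic energy at ωB97X-D/def2-SVP//B3LYP-D3(BJ)/def2-SVP in the gas phase. Then comes a reaction energy that comes to -32.1 kcal/mol between the separate, relaxed molecules of the two sides, in electronic energy at ωB97X-D/6-311+G(d,p)//B3LYP-D3(BJ)/def2-SVP in the gas phase. Closing the series is a reaction energy that comes to -30.2 kcal/mol between the separate, relaxed molecules of the two sides, in electronic energy at ωB97X-D/def2-TZVP//B3LYP-D3(BJ)/def2-SVP in the gas phase.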